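Let us begin with what the forecaster has in front of it: the drawn structures, the bonds that change, the level and the medium, and none of the calculation's numbers. It has no energy, no distance and no picture of the path. So we put the step on the board as drawn: `CO[C:3](=[CH2:9])[O:7][CH2:1][C:5]#[C:6]C1OCCO1>>CO[C:3]([CH2:9][C:6](C1OCCO1)=[C:5]=[CH2:1])=[O:7]`.

The step drawn here, read from left to right, is a propargyl Claisen-type [3,3]-sigmatropic rearrangement to an allene.

Let us read the left side slowly. C3 carries the methoxy group, the oxygen O7 and a double bond to the methylene end C9. O7 is joined to C1, C1 is joined to C5, and C5 is tied by a triple bond to C6, which bears the five-membered ring with its two oxygens. On the right side, C9 is bonded to C6, O7 has parted from C1, and C3 has become the carbonyl carbon of a methyl ester. So C9-C6 forms and O7-C1 breaks. C3-O7 rises to a double bond, and C9-C3 drops to a single bond. C1-C5 rises to a double bond, and the triple bond C5-C6 drops to a double bond of the allene. The atoms C9, C3, O7, C1, C5 and C6 make a chain of six atoms, and the new bond joins its two ends.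

Now we follow the forecaster's thinking. The forecaster reasoned that the methoxy group on C3 would make C9 readier to attack and would lower the barrier. The forecaster argued that the alkyne end would work the other way, because the new bond would have to form at C6, a linear carbon with a strong triple bond. It concluded that the two effects would partly offset, and it guessed a single value for the barrier from that balance. For the geometry, the forecaster expected C9-C6 to be the longer of the two changing bonds at the transition state, with O7-C1 stretched to a shorter distance. It reasoned that the oxygen lone pairs and the developing carbonyl would ease a partly broken bond to C1, and that the new bond to the alkyne carbon would lag. The forecaster judged that the transition state would sit central between reactant and product.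

Now we turn to the calculation, and we take the height of the step before anything else. For the energies on our board, what follows is electronic energy at ωB97M-V/def2-TZVP on geometries from B3LYP-D3(BJ)/def2-SVP in the gas phase, with each barrier counted from the reactant at its lowest located minimum, wherever nothing else is named. The calculation gives a barrier of 24.8 kcal/mol in electronic energy above the reactant at its lowest located minimum at ωB97M-V/def2-TZVP//B3LYP-D3(BJ)/def2-SVP in the gas phase. The blind forecast of 24.0 kcal/mol for the barrier in electronic energy above the reactant at its lowest located minimum at ωB97M-V/def2-TZVP//B3LYP-D3(BJ)/def2-SVP in the gas phase was 0.8 kcal/mol too low, which counts as a hit. The whole step comes to a reaction energy of -42.8 kcal/mol in electronic energy between the reactant and the product, each at its lowest located minimum at ωB97M-V/def2-TZVP//B3LYP-D3(BJ)/def2-SVP in the gas phase.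

Next we look at the two bonds that carry the reaction. For the forming bond we have C9-C6 at 1.52 Å at the product end of the path and C9-C6 at 2.22 Å at the transition state. The forecast of 2.25 Å for C9-C6 was 0.03 Å too long, which counts as a hit. For the breaking bond we have O7-C1 at 1.43 Å at the reactant end of the path and O7-C1 at 1.62 Å at the transition state. The forecast of 2.05 Å for O7-C1 was 0.43 Å too long.

What does the motion across the saddle point look like? The optimised structure has a single imaginary frequency of 405i cm-1. In that motion, C9-C6 makes up 66% of the stretching of the two forming and breaking bonds in the imaginary mode, and O7-C1 makes up 34% of the stretching of the two forming and breaking bonds in the imaginary mode. Following the path from end to end, along the path C9-C6 and O7-C1 change together, and along the path the bonds change in one stage.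

How far have the bonds come at the top? For the numbers that answer this, the charges are IAO charges and the bond orders are of Wiberg's kind, in the IAO basis, at B3LYP-D3(BJ)/def2-SVP. The two bonds we have been watching carry a C9-C6 bond order of 0.30 at the transition state and an O7-C1 bond order of 0.67. Their neighbours in the chain show a C3-O7 bond order of 1.22, a C1-C5 bond order of 1.24 and a C9-C3 bond order of 1.48. The alkyne bond stands at a C5-C6 bond order of 2.42. Writing the progress on the board, C9-C6 has made 31% of its change in bond order, and O7-C1 has made 27% of its change in bond order. The two forming and breaking bonds have made 29% of their change in bond order on average, and C9-C6 and O7-C1 are about equally far along at the transition state. The blind forecast that the transition state would be central does not hold: this is an early transition state.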